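Notes to self on one fragmentation. The forecaster had the drawn structures, the list of bonds that change, the level and the medium, and it had no number from the calculation at all.

The step as drawn: `C[N:9]([CH3:5])[CH:1](N)[NH:4]N>>C/[N:9]=[CH:1]/N.N[NH:4][CH3:5]`.

Reading the reactant first. C1 carries three nitrogens, namely N9, N4 and an amino group, and it keeps one hydrogen. N9 bears two methyl groups, and one of them is C5. N4 bears one hydrogen and a terminal amino group. On the product side C1 and N9 are joined by a double bond, with the amino group still on C1 and the other methyl still on N9. The second product carries C5 on N4, next to the terminal amino group. So C5-N4 forms, C5-N9 breaks, C1-N4 breaks and C1-N9 rises to a double bond. The reacting atoms C5, N9, C1 and N4 form a ring of four atoms at the transition state.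

The forecaster pictured C5 caught between two nitrogens in that ring, as an inverting, pentacoordinate carbon. It reasoned that the angle at C5 would be compressed below a linear arrangement. It argued that the overlap of C5 with both nitrogens would be poor. The forecaster thought that neither nitrogen would be a good leaving group. It expected a demanding electron reorganization. The amino group on C1 should help by conjugating with the developing double bond, and the terminal amino group on N4 should help through the alpha effect. The forecaster concluded that such help would remove only part of the cost. The forecaster pictured the methyl roughly midway between the two nitrogens. It assumed that the products would be somewhat more stable than the reactant. It inferred that C5-N9 would be a little shorter at the saddle point than C5-N4. It concluded that the transition state would be central on the path.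

Now the energy. What follows is electronic energy at M06-2X/def2-TZVP on geometries from B3LYP-D3(BJ)/def2-SVP in the gas phase wherever nothing else is named, with each barrier counted from the minimum at the reactant end of the path. With the saddle point and the minima on both sides kept as optimised at B3LYP-D3(BJ)/def2-SVP, the barrier in electronic energy above the minimum at the reactant end of the path in the gas phase comes to 84.7 kcal/mol at B3LYP-D3(BJ)/def2-SVP, 89.6 kcal/mol at ωB97M-V/def2-TZVP and 91.5 kcal/mol at M06-2X/def2-TZVP. The blind forecast of 55.0 kcal/mol for the barrier in electronic energy above the minimum at the reactant end of the path at M06-2X/def2-TZVP//B3LYP-D3(BJ)/def2-SVP in the gas phase was 36.5 kcal/mol too low. The whole step comes with a reaction energy in electronic energy between the minima at the two ends of the path at M06-2X/def2-TZVP//B3LYP-D3(BJ)/def2-SVP in the gas phase that comes to 2.4 kcal/mol.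

Next, the bond that the methyl leaves. The optimised structures give C5-N9 at 1.45 Å at the reactant end of the path and C5-N9 at 2.25 Å at the transition state. The forecast of 2.00 Å for C5-N9 was 0.25 Å too short.

The new bond to the methyl is next, with C5-N4 at 1.45 Å at the product end of the path and C5-N4 at 2.01 Å at the transition state. The forecast of 2.15 Å for C5-N4 was 0.14 Å too long, which counts as a hit.

Then the bond that splits the skeleton, which the calculation places at C1-N4 at 1.46 Å at the reactant end of the path and C1-N4 at 1.52 Å at the transition state.

How far has each bond come? Charges are IAO charges and bond orders are Wiberg bond orders in the IAO basis, at B3LYP-D3(BJ)/def2-SVP. The methyl carbon's two bonds come out as C5-N4 with a bond order of 0.46 at the transition state and C5-N9 with a bond order of 0.41. The other pair has C1-N4 with a bond order of 0.85 and C1-N9 with a bond order of 1.11.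

Charge on the two nitrogens is worth a note. The computed values for the departing nitrogen are -0.25 e on N9 at the reactant end of the path and -0.48 e on N9 at the transition state. Its partner has -0.33 e on N4 at the reactant end of the path and -0.17 e on N4 at the transition state.

Last, the shape of the path. C5-N4 has made 44% of its change in bond order, and C5-N9 has made 60% of its change in bond order. C1-N4 has made 13% of its change in bond order. Along the path C5-N4 changes before C1-N4, and along the path C5-N9 changes before C1-N4. The path runs in one stage. The three forming and breaking bonds have made 39% of their change in bond order on average at the transition state. The blind forecast that the transition state would be central does not hold: the saddle point is early.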